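`C/[N:3]=[C:5](\CC#N)[O:9][c:2]1ccccc1>>C[N:3]([C:5](CC#N)=[O:9])[c:2]1ccccc1`

`COC(OC)/[C:5](=[N:3]\C)[O:9][c:2]1ccccc1>>COC(OC)[C:5]([N:3](C)[c:2]1ccccc1)=[O:9]`

One class holds both reactions shown: taken from left to right as drawn, either one is a Chapman rearrangement.

The single change between the two reactions is the group on C5: the cyanomethyl member carries a cyanomethyl group there, the dimethoxymethyl member a dimethoxymethyl group. The left-hand side of each reaction is one molecule, an imidate: C5 is joined by a double bond to N3, which bears a methyl group, and by a single bond to O9, which in turn is bonded to C2, a carbon of a phenyl ring. The right-hand side is again one molecule, an amide and an isomer of the left-hand side. The bond changes are the same in both members. C2-N3 is the new bond, present on the right-hand side and absent on the left-hand side, and C2-O9 is lost. As drawn, C5-N3 drops to a single bond and O9-C5 rises to a double bond. In the cyanomethyl member, a methylene carbon links C5 to the cyano group. In the dimethoxymethyl member, the carbon bonded to C5 bears a hydrogen and two methoxy groups. On both sides of each reaction the varied group stands on C5, an atom bonded to N3 and O9. C5 lies two bonds from C2, through O9 on the left-hand side and through N3 on the right-hand side.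

Lower means more negative or less positive, and a lower member is named only where the two differ by more than 1.0 kcal/mol; the same structures, those optimised in the gas phase, are used in both media; one definition serves both members: right-hand side less left-hand side, taken between the reactant and the product, each at its lowest located minimum; what is compared throughout is the electronic reaction energy at B3LYP-D3(BJ)/def2-SVP. In the gas phase the reaction energy of the cyanomethyl member is -23.1 kcal/mol and that of the dimethoxymethyl member -21.5 kcal/mol; the cyanomethyl member's reaction energy is the lower of the two, by 1.6 kcal/mol. In a conductor-like polarizable continuum model of toluene, -23.4 kcal/mol is computed as the reaction energy of the cyanomethyl member, -22.4 kcal/mol as that of the dimethoxymethyl member: a difference of 1.0 kcal/mol, too close to call. The dimethoxymethyl member's reaction energy less the cyanomethyl member's equals the energy of an exchange on paper, in which the dimethoxymethyl member's reaction runs forwards and the cyanomethyl member's backwards. As the medium changes, the cyanomethyl member's reaction energy shifts by -0.3 kcal/mol, the dimethoxymethyl member's by -0.9 kcal/mol; the difference reads +1.6 kcal/mol in the gas phase and +1.0 kcal/mol in the conductor-like model of toluene and so changes by 0.6 kcal/mol. For 178 pairs from 132 reactions of the class, a pair's difference changes by a median of 0.2 kcal/mol, against 0.7 kcal/mol for a reaction energy alone, both as sizes; in eight pairs out of ten the change is 0.5 kcal/mol or less; a lower member can be named in the gas phase in 67 pairs: in the conductor-like model of toluene the same member is lower in 53, the other in none, and the call is too close in 14; this pair was itself counted. On a further pair from this class, the difference in the conductor-like model of toluene can be put equal to the one in the gas phase, a rule that is off by 0.5 kcal/mol or less eight times out of ten; the lower member stays the lower in 53 of 67 pairs that can be ranked; one reaction energy alone shifts by 0.7 kcal/mol in the median, at least double the 0.2 kcal/mol of a difference; agreement between the two settings is counted; the accuracy of the continuum model is a separate matter. For this pair the rule is off by 0.6 kcal/mol, a miss outside the 0.5 kcal/mol that covers eight pairs in ten; the cyanomethyl member lies lower in the gas phase, while in the conductor-like model of toluene no lower member can be named.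

How often such an estimate holds was counted on some computed cases of the class; for further cases it may hold less often.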